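Student: How high is the barrier when an ethyl group and a hydrogen pass over to an imidate through one ring, and what does the saddle point look like?

Tutor: Let me begin with what a forecaster thought who saw only the drawn structures. The forecaster pictured a group transfer around a ring, with the ethyl carbon passing from nitrogen to the imine carbon while the hydroxyl hydrogen crosses from oxygen to the imine nitrogen. The forecaster reasoned that moving a saturated carbon in this way should be difficult, since that carbon would have to be partly bonded to both of its neighbours at once. It reasoned that the nitroso fragment set free would give only limited help, and that the methoxy group and the proton transfer should take something off the cost. For the geometry, the forecaster expected the carbon migration to stand at its midpoint, with the bond from carbon to the leaving nitrogen stretched beyond a normal single bond. The forecaster thought the hydrogen would stay close to its oxygen, because the oxygen should keep it until the imine nitrogen became basic. The forecaster judged making and breaking to be evenly advanced, and it concluded that the transition state should be central.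

Now the structures themselves. To fix the names, partner A is `C[CH2:1][NH:7][OH:2]`, which bears C1, O2, N7 and H2, and partner B is `[H]/[N:4]=[CH:3]/OC`, which bears C3 and N4. The whole step reads `[H]/[N:4]=[CH:3]/OC.C[CH2:1][NH:7][OH:2]>>CO[CH:3]([NH2:4])[CH2:1]C.[O:2]=[NH:7]`. C1-C3 forms and H2-N4 forms. C1-N7 breaks and O2-H2 breaks. The atoms C1, N7, O2, H2, N4 and C3 make up the ring of six atoms at the transition state. The products are `CCC(N)OC` and `N=O`.

The question of the height needs a convention, which I state once: unless something else is named, an energy here is an electronic energy at ωB97M-V/def2-TZVP on geometries from B3LYP-D3(BJ)/def2-SVP in the gas phase, and a barrier is counted from the complex of the two partners. On that footing the calculation arrives at a barrier in electronic energy above the complex of the two partners at ωB97M-V/def2-TZVP//B3LYP-D3(BJ)/def2-SVP in the gas phase that comes to 86.8 kcal/mol. Set against this, the blind forecast of 36.0 kcal/mol for the barrier in electronic energy above the complex of the two partners at ωB97M-V/def2-TZVP//B3LYP-D3(BJ)/def2-SVP in the gas phase was 50.8 kcal/mol too low. The other end of the path closes with a reaction energy in electronic energy between the minima at the two ends of the path at ωB97M-V/def2-TZVP//B3LYP-D3(BJ)/def2-SVP in the gas phase that comes to 14.6 kcal/mol.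

Next, the bond that lets the ethyl carbon go. The path starts with C1-N7 measuring 1.46 Å at the reactant end of the path, and the saddle point has C1-N7 measuring 2.24 Å at the transition state. The forecast of 2.05 Å for C1-N7 was 0.19 Å too short. The new carbon-carbon contact is the partner of that bond, and the optimised structure shows C1-C3 measuring 2.51 Å, to be set beside C1-C3 measuring 1.53 Å at the product end of the path.

Then the hydrogen. In partner A the path begins with O2-H2 measuring 0.99 Å at the reactant end of the path, and at the top the geometry has O2-H2 measuring 1.57 Å at the transition state. For this distance, the forecast of 1.15 Å for O2-H2 was 0.42 Å too short. On the receiving side the computed structure has H2-N4 measuring 1.07 Å. The motion across the top belongs to a single imaginary frequency of 411i cm-1, and within it O2-H2 makes up 51% of the stretching of the four forming and breaking bonds in the imaginary mode.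

How far has each bond come? One word on the measures beforehand: the charges are IAO charges and the bond orders are of Wiberg's kind, in the IAO basis, at B3LYP-D3(BJ)/def2-SVP. For the hydrogen, O2-H2 has covered 81% of the way to its product bond order at the transition state, and H2-N4 has covered 78% of the way to its product bond order. For the carbon, C1-N7 has covered 59% of the way to its product bond order, while C1-C3 has covered 27% of the way to its product bond order. At the carbon, then, breaking runs ahead of making, whereas the forecaster had judged the two to be evenly advanced. As to the sequence, along the path C1-C3 lags behind C1-N7, and along the path O2-H2 and H2-N4 change together. Over the whole ring, on average the four forming and breaking bonds stand at 61% of their change in bond order at the transition state. That brings us to where the saddle point lies on the path: the blind forecast that the transition state would be central does not hold: the saddle point is late.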